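Start with what sits where on the two partners as drawn. The nitrone is `COC(=O)C[N+:9](=[CH2:8])[O-:3]`. N9 carries the positive formal charge and O3 the negative one, C8 is a methylene end double-bonded to N9, and N9 also holds a methylene link that leads to the methyl ester. The ester group stands one carbon away from N9. The alkyne is `FC(F)[C:6]#[CH:2]`. C2 is its end carbon, with one hydrogen on it, and C6 is the inner carbon, which carries the difluoromethyl group. The product as drawn is `COC(=O)C[N:9]1[CH2:8][CH:2]=[C:6](C(F)F)[O:3]1`.

As drawn, from left to right, this step is a 1,3-dipolar cycloaddition of a nitrone to an alkyne.

Reading across the drawing, C8 is bonded to C2 and O3 to C6 on the right-hand side, so two bonds form, C8-C2 and O3-C6. N9, C8, C2, C6 and O3 make up a five-membered ring in the drawn product. C8-N9 drops to a single bond. C2-C6 is drawn triple in the alkyne and double in the ring, the difluoromethyl group stands on C6 beside O3, and the ester arm stays on N9. Two things are open for anyone planning this step: the place of the transition state along the path and the height of the barrier.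

For the numbers that come: unless something else is named, an energy here is an electronic energy at B3LYP-D3(BJ)/def2-SVP in the gas phase, and a barrier is counted from the complex of the two partners. By bond order is meant the Wiberg bond order in the IAO basis, by charge the IAO charge.

Look at C8 with C2 and at O3 with C6: 1% into the stretch of the path in which the bonds change, the electronic energy at B3LYP-D3(BJ)/def2-SVP in the gas phase stands at 4.1 kcal/mol above the complex of the two partners; C8-C2 is 2.72 Å long (bond order 0.06), O3-C6 is 2.52 Å long (0.06).

Where does the transition state lie? The transition state comes at 40% of the stretch of the path in which the bonds change. How far have the bond changes come there? Judged by how far the bond changes have come at the transition state, 29% on average (under 40% early, over 60% late), the transition state is early; the per cent of the stretch says where it lies on the way, which is another measure. How high is the barrier? The calculation gives an 11.3 kcal/mol barrier in electronic energy above the complex of the two partners at B3LYP-D3(BJ)/def2-SVP in the gas phase. Beside it stands a 14.0 kcal/mol barrier in electronic energy above the complex of the two partners at ωB97M-V/def2-TZVP//B3LYP-D3(BJ)/def2-SVP in the gas phase. Along the path the bonds change in one stage.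

Now look at the same atom pairs, C8 with C2 and O3 with C6, once more: 76% into the stretch of the path in which the bonds change, the electronic energy at B3LYP-D3(BJ)/def2-SVP in the gas phase stands at 11.8 kcal/mol below the complex of the two partners; C8-C2 is 1.72 Å long (bond order 0.86), O3-C6 is 1.78 Å long (0.72).

The point at 76% of that stretch is not the path's end: its energy stands 36.2 kcal/mol above the minimum at the product end of the path. For this step the calculation finds a reaction energy of -48.0 kcal/mol in electronic energy between the minima at the two ends of the path at B3LYP-D3(BJ)/def2-SVP in the gas phase.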